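`[H]/N=[CH:8]/[C:5](N)=[N:7]\[C-:2]=[NH2+]`

Notes to self on the hydrogen shift. The ring in which the bonds change runs H8, C8, C5, N7, C2 and back to H8: five atoms at the saddle point. The whole step is `[H]/N=[CH:8]/[C:5](N)=[N:7]\[C-:2]=[NH2+]>>N=[C:8]=[C:5](N)/[N:7]=[CH:2]/N`.

Reading the reactant `[H]/N=[CH:8]/[C:5](N)=[N:7]\[C-:2]=[NH2+]` as drawn: C8 carries H8 and is double-bonded to an imine nitrogen. C8 is joined to C5, which holds an amino group and is double-bonded to N7. N7 is bonded to C2, the carbon drawn with the negative formal charge, and C2 is double-bonded to a nitrogen with the positive formal charge. So H8 and the carbon that takes it sit at the two ends of a four-atom chain, C8, C5, N7, C2.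

What has to happen: C8-H8 breaks and C2-H8 forms. That is one bond broken and one bond made, both to the same hydrogen. Along the chain the drawn bonds move over. C5-C8 rises to a double bond. C5-N7 drops to a single bond. C2-N7 rises to a double bond, and the bond from C2 to its other nitrogen drops to a single bond. The product `N=[C:8]=[C:5](N)/[N:7]=[CH:2]/N` has no formal charges left as drawn; C8 now has double bonds on both sides, and C2 bears the former H8 and an amino group.

Geometries: the saddle point and the minima on both sides of it were optimised at B3LYP-D3(BJ)/def2-SVP. Every other level below is a single point on those geometries.

Questions to keep open while going through the numbers. How high is the climb for moving H8 across? How much does that number move when the level changes? Does the reaction energy move as well?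

Convention for what comes next: the level is B3LYP-D3(BJ)/def2-SVP in the gas phase and the energies are given in electronic energy, unless something else is named; a barrier is counted from the minimum at the reactant end of the path.

Barriers, taking the levels one after another: on the geometries optimised at B3LYP-D3(BJ)/def2-SVP, the saddle point's and those of the minima on both sides, the barrier in electronic energy above the minimum at the reactant end of the path in the gas phase comes to 22.8 kcal/mol at B3LYP-D3(BJ)/def2-SVP, 23.1 kcal/mol at B3LYP/def2-SVP, 25.3 kcal/mol at M06-2X/def2-TZVP and 23.7 kcal/mol at ωB97M-V/def2-TZVP.

Reaction energies, same order. At the geometry's own level the step has a reaction energy in electronic energy between the minima at the two ends of the path at B3LYP-D3(BJ)/def2-SVP in the gas phase that comes to -0.8 kcal/mol. With the dispersion term left out the calculation finds a reaction energy in electronic energy between the minima at the two ends of the path at B3LYP/def2-SVP//B3LYP-D3(BJ)/def2-SVP in the gas phase that comes to -1.0 kcal/mol. Next comes a reaction energy in electronic energy between the minima at the two ends of the path at M06-2X/def2-TZVP//B3LYP-D3(BJ)/def2-SVP in the gas phase that comes to -3.8 kcal/mol. The fourth entry is a reaction energy in electronic energy between the minima at the two ends of the path at ωB97M-V/def2-TZVP//B3LYP-D3(BJ)/def2-SVP in the gas phase that comes to -3.2 kcal/mol.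

Now the shifts of the barrier against the geometry's own level. On the dispersion term: at B3LYP-D3(BJ)/def2-SVP, in electronic energy, the D3(BJ) dispersion term moves the barrier, counted from the minimum at the reactant end of the path, by 0.3 kcal/mol, which counts as about the same. Then the two single points with the other basis set, again in order. Set against B3LYP-D3(BJ)/def2-SVP, M06-2X/def2-TZVP//B3LYP-D3(BJ)/def2-SVP raises the barrier, counted from the minimum at the reactant end of the path, by 2.4 kcal/mol, both in electronic energy in the gas phase. Set against B3LYP-D3(BJ)/def2-SVP, ωB97M-V/def2-TZVP//B3LYP-D3(BJ)/def2-SVP moves the barrier, counted from the minimum at the reactant end of the path, by 0.9 kcal/mol, which counts as about the same, both in electronic energy in the gas phase.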